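Let me start with what is drawn. The reactant is `C[C:4](=[O:7])[N:9](C)[Si:1](C)(C)c1ccco1`. N9 carries three groups: a methyl group, the acetyl carbon C4 and Si1. C4 bears a methyl group and is double-bonded to O7. Si1 bears two methyl groups and a furan ring, attached through a ring carbon. Now I write out the whole step: `C[C:4](=[O:7])[N:9](C)[Si:1](C)(C)c1ccco1>>C/[C:4]([O:7][Si:1](C)(C)c1ccco1)=[N:9]\C`.

I compare the two sides. On the left, Si1 is bonded to N9. On the right, Si1 is bonded to O7, and N9 keeps its methyl group. So the Si1-O7 bond forms and the Si1-N9 bond breaks. C4-O7 drops to a single bond. N9-C4 rises to a double bond. The furan ring and both methyl groups stay on Si1.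

The step drawn here, read from left to right, is a 1,3-shift of a silyl group from nitrogen to oxygen.

The bonds are clear, so I turn to the structures behind the energies. The saddle point and the minima on both sides were optimised at B3LYP-D3(BJ)/def2-SVP in the gas phase. I keep those structures. Every other level I take up is a single point on them. Unless something else is named, an energy here is an electronic energy at B3LYP-D3(BJ)/def2-SVP in the gas phase, and a barrier is counted from the reactant at its lowest located minimum.

Three questions are open. What does B3LYP/6-31G(d) do to the barrier? What does the dispersion term do? What does M06-2X/def2-TZVP do? After those comes a fourth: how high is the barrier at each level?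

I begin with B3LYP/6-31G(d). Set against B3LYP-D3(BJ)/def2-SVP, B3LYP/6-31G(d)//B3LYP-D3(BJ)/def2-SVP lowers the barrier, counted from the reactant at its lowest located minimum, by 1.6 kcal/mol, both in electronic energy in the gas phase. Next I take the dispersion term, which brings in B3LYP/def2-SVP. At B3LYP-D3(BJ)/def2-SVP, in electronic energy, the D3(BJ) dispersion term moves the barrier, counted from the reactant at its lowest located minimum, by 0.6 kcal/mol, which counts as about the same. Then I go to M06-2X/def2-TZVP. Set against B3LYP-D3(BJ)/def2-SVP, M06-2X/def2-TZVP//B3LYP-D3(BJ)/def2-SVP lowers the barrier, counted from the reactant at its lowest located minimum, by 1.3 kcal/mol, both in electronic energy in the gas phase.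

That answers the three questions about shifts. I turn to the barriers themselves, taken in the same order. Keeping the structures of the saddle point and of the minima on both sides as B3LYP-D3(BJ)/def2-SVP gave them, the barrier in electronic energy above the reactant at its lowest located minimum in the gas phase is 17.1 kcal/mol at B3LYP-D3(BJ)/def2-SVP, 15.6 kcal/mol at B3LYP/6-31G(d), 16.6 kcal/mol at B3LYP/def2-SVP and 15.8 kcal/mol at M06-2X/def2-TZVP.

One question remains, and it concerns the two sides of the drawing: the silyl group on N9 against the silyl group on O7. What separates them? I start with the level of the geometry. Here the calculation has a reaction energy in electronic energy between the separate, relaxed molecules of the two sides at B3LYP-D3(BJ)/def2-SVP in the gas phase that comes to 5.8 kcal/mol. Next stands a reaction energy in electronic energy between the separate, relaxed molecules of the two sides at B3LYP/6-31G(d)//B3LYP-D3(BJ)/def2-SVP in the gas phase that comes to 2.6 kcal/mol. Then comes a reaction energy in electronic energy between the separate, relaxed molecules of the two sides at B3LYP/def2-SVP//B3LYP-D3(BJ)/def2-SVP in the gas phase that comes to 4.0 kcal/mol. I end on a reaction energy in electronic energy between the separate, relaxed molecules of the two sides at M06-2X/def2-TZVP//B3LYP-D3(BJ)/def2-SVP in the gas phase that comes to 3.4 kcal/mol.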